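Guanidine, a carbon bearing an imino nitrogen and a pair of amino groups, meets the trans isomer of butene with the double bond in the middle of the chain, an alkene with a methyl group at each end of its double bond: `N=[C:1](N)[NH2:6].C/[CH:4]=[CH:5]/C>>[H]/N=[C:1](/N)[CH:4](C)[CH:5](C)[NH2:6]`. Two bonds form, C4-C1 and C5-N6, and one bond breaks, C1-N6, so that an amino group and the amidine carbon end on neighbouring carbons of the former alkene. At the transition state the reacting atoms form a ring of four atoms. In the calculation, the reactant end of the path is one complex in which the two partners lie side by side.

Reactant end of the path, transition state, product end: in that order, the Wiberg orders (IAO basis, at B3LYP-D3(BJ)/def2-SVP) of the bonds that change: C4-C1 0.00, 0.37, 0.96; C5-N6 0.00, 0.58, 1.02; C1-N6 1.11, 0.83, 0.00; C5-C4 1.92, 1.22, 0.96. C5-N6 joins an alkene carbon to the amino nitrogen, and C1-N6 is the bond of that nitrogen to the guanidine carbon; of the bonds that form or break, C5-N6, which forms, has come furthest at the transition state, 57% of its change in bond order, and C1-N6, which breaks, least, 25%. The transition state has a single imaginary frequency of 661i cm-1; of the stretching of the three forming and breaking bonds in that mode C5-N6 makes up the largest share, 59%.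

In e, and once more in the order reactant end of the path, transition state, product end, the labelled atoms bear these IAO charges, at B3LYP-D3(BJ)/def2-SVP: C1 0.36, 0.34, 0.26; N6 -0.52, -0.37, -0.56; C5 -0.14, 0.03, 0.03; C4 -0.12, -0.32, -0.12. C4 is the alkene carbon that bonds to the guanidine carbon, and N6 is the nitrogen of the migrating amino group; of the three places it is at the transition state that C4 is most negative: by 0.20 e against the reactant end of the path, by 0.20 e against the product end; of the three places it is at the transition state that N6 is most positive: by 0.15 e against the reactant end of the path, by 0.19 e against the product end. C5 is the other alkene carbon, with a methyl group and C4 as its neighbours, and on the way to the transition state C5 has become more positive by 0.17 e: the largest such shift among the labelled atoms. Reactant end of the path, transition state, product end: in that order, the sum of the Wiberg orders of the changing bonds that end at one atom: C4 (C4-C1 and C5-C4): 1.92, 1.59, 1.92, the transition state's the lowest of the three; N6 (C5-N6 and C1-N6): 1.11, 1.41, 1.02, the transition state's the highest of the three; C5 (C5-N6 and C5-C4): 1.92, 1.80, 1.98, the transition state's the lowest of the three. Where a labelled atom with two or more changing bonds is more negative at the transition state than at either end of the path, the sum of these bonds' orders is lowest at the transition state, by 0.10 or more against both ends, in 95 of every 100 such atoms in the steps computed for this set as this one was, neither lowest nor highest by that much in 5, and highest in 0; C4 belongs to the 95 with the lowest sum at the transition state. For this exchange of the amino group between C1 and C5 the calculation gives a barrier of 64.8 kcal/mol in electronic energy above the separated molecules at ωB97M-V/def2-TZVP//B3LYP-D3(BJ)/def2-SVP in the gas phase.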